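How high is the barrier of the step `C[Si](C)(C)C[C@H:9]1[CH:1]=[CH:8][CH2:2][S@:3](=O)[O:4]1>>C[Si](C)(C)C/[CH:9]=[CH:1]/[CH:8]=[CH2:2].O=[S:3]=[O:4]`, and what does that height depend on?

The bonds change in the six-membered ring C9, C1, C8, C2, S3, O4 of the reactant. C9 bears the trimethylsilylmethyl group, O4 links C9 to S3, S3 carries a second oxygen and is joined to C2, and C8 and C1 share the double bond. Two bonds break, C2-S3 and C9-O4. Across the drawing, C2-C8 and C1-C9 each rise to a double bond, C8-C1 drops to a single bond, and O4-S3 rises to a double bond. As drawn, from left to right, this step is a retro-hetero-Diels-Alder loss of sulfur dioxide from a sultine to a diene. The transition state is exo, and its reacting atoms form a ring of six.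

Three questions are open. How high does this saddle point lie? What happens to that height when the kind of energy is exchanged? What happens when the structures stay and the level is exchanged?

The convention comes first: energies are given in electronic energy at ωB97M-V/def2-TZVP//B3LYP-D3(BJ)/def2-SVP in the gas phase, unless something else is named, and a barrier is counted from the reactant at its lowest located minimum. On this footing the calculation finds a 19.8 kcal/mol barrier in electronic energy above the reactant at its lowest located minimum at ωB97M-V/def2-TZVP//B3LYP-D3(BJ)/def2-SVP in the gas phase.

Next in line is the zero-point energy, and the step then has an 18.5 kcal/mol barrier in electronic energy with zero-point energy above the reactant at its lowest located minimum at ωB97M-V/def2-TZVP//B3LYP-D3(BJ)/def2-SVP in the gas phase. The enthalpy of activation is the enthalpy of the transition state minus that of the reactant, with thermal motion included on top of the zero-point energy. For this saddle point it comes to an 18.5 kcal/mol barrier in enthalpy above the reactant at its lowest located minimum at ωB97M-V/def2-TZVP//B3LYP-D3(BJ)/def2-SVP in the gas phase. Free energy brings an 18.7 kcal/mol barrier in free energy (harmonic, 1 atm) above the reactant at its lowest located minimum at ωB97M-V/def2-TZVP//B3LYP-D3(BJ)/def2-SVP in the gas phase. The other standard state gives an 18.7 kcal/mol barrier in free energy (harmonic, 1 M) above the reactant at its lowest located minimum at ωB97M-V/def2-TZVP//B3LYP-D3(BJ)/def2-SVP in the gas phase. With the Grimme treatment of the low modes, the step has an 18.4 kcal/mol barrier in free energy (low modes after Grimme, 1 atm) above the reactant at its lowest located minimum at ωB97M-V/def2-TZVP//B3LYP-D3(BJ)/def2-SVP in the gas phase. That treatment at the other standard state gives an 18.4 kcal/mol barrier in free energy (low modes after Grimme, 1 M) above the reactant at its lowest located minimum at ωB97M-V/def2-TZVP//B3LYP-D3(BJ)/def2-SVP in the gas phase. Read as a shift, going from electronic energy to enthalpy at B3LYP-D3(BJ)/def2-SVP in the gas phase lowers the barrier, counted from the reactant at its lowest located minimum, by 1.3 kcal/mol. Read the same way, going from electronic energy to free energy (low modes after Grimme, 1 atm) at B3LYP-D3(BJ)/def2-SVP in the gas phase lowers the barrier, counted from the reactant at its lowest located minimum, by 1.4 kcal/mol.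

Now the structures stay and the functional is exchanged. Keeping the structures of the saddle point and of the minima on both sides as B3LYP-D3(BJ)/def2-SVP gave them, the barrier in electronic energy above the reactant at its lowest located minimum in the gas phase is 13.9 kcal/mol at B3LYP-D3(BJ)/def2-SVP, 21.8 kcal/mol at M06-2X/6-311+G(d,p), 20.0 kcal/mol at ωB97X-D/6-311+G(d,p) and 19.8 kcal/mol at ωB97M-V/def2-TZVP. Set against the starting level, going from B3LYP-D3(BJ)/def2-SVP to M06-2X/6-311+G(d,p)//B3LYP-D3(BJ)/def2-SVP, in electronic energy in the gas phase, raises the barrier, counted from the reactant at its lowest located minimum, by 7.9 kcal/mol. In the same comparison, going from B3LYP-D3(BJ)/def2-SVP to ωB97X-D/6-311+G(d,p)//B3LYP-D3(BJ)/def2-SVP, in electronic energy in the gas phase, raises the barrier, counted from the reactant at its lowest located minimum, by 6.1 kcal/mol.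

Where does the step lead? It ends at `C=C/C=C/C[Si](C)(C)C` and `O=S=O`. The step has a reaction energy in electronic energy between the minima at the two ends of the path at ωB97M-V/def2-TZVP//B3LYP-D3(BJ)/def2-SVP in the gas phase that comes to 4.8 kcal/mol. The same path has a reaction energy in electronic energy between the minima at the two ends of the path at B3LYP-D3(BJ)/def2-SVP in the gas phase that comes to 3.6 kcal/mol.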